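`CCS/[CH:2]=[CH:4]/[CH:7]=[CH2:9].N#C/[CH:3]=[CH:6]/C#N`

Two bonds have to be made in this step and none is broken outright. C9-C3 forms and C2-C6 forms, joining the ends of the four-carbon chain C2, C4, C7, C9 of `[CH2:9]=[CH:7]/[CH:4]=[CH:2]/SCC` to the two olefinic carbons of `N#C/[CH:3]=[CH:6]/C#N`. As drawn, C9-C7 drops to a single bond, C4-C2 drops to a single bond, C3-C6 drops to a single bond, and C7-C4 rises to a double bond. The product `CCS[C@@H:2]1[CH:4]=[CH:7][CH2:9][C@H:3](C#N)[C@H:6]1C#N` is a cyclohexene that carries the ethylthio group on C2 and the two cyano groups on C6 and C3. At the transition state the reacting atoms form a ring of six atoms.

There is one saddle point, then, but how high does it lie, and above what? Which kind of energy is meant when its height is quoted, and from which starting point is the count taken? A convention is needed at the outset: what follows is electronic energy at ωB97M-V/def2-TZVP on geometries from B3LYP-D3(BJ)/def2-SVP in the gas phase wherever nothing else is named, with each barrier counted from the separated molecules.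

In that convention the calculation finds a 13.2 kcal/mol barrier in electronic energy above the separated molecules at ωB97M-V/def2-TZVP//B3LYP-D3(BJ)/def2-SVP in the gas phase. The next kind of energy includes the vibrational ground state, and the same saddle point then shows a 15.1 kcal/mol barrier in electronic energy with zero-point energy above the separated molecules at ωB97M-V/def2-TZVP//B3LYP-D3(BJ)/def2-SVP in the gas phase. Thermal terms lead to a 14.3 kcal/mol barrier in enthalpy above the separated molecules at ωB97M-V/def2-TZVP//B3LYP-D3(BJ)/def2-SVP in the gas phase. With the entropy term included, the computed value is a 28.2 kcal/mol barrier in free energy (harmonic, 1 atm) above the separated molecules at ωB97M-V/def2-TZVP//B3LYP-D3(BJ)/def2-SVP in the gas phase.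

The free energy itself depends on how soft vibrations are handled. In the treatment after Grimme, the entropy of every vibration is interpolated between that of a harmonic oscillator and that of a free rotor, leaning toward the rotor as the vibration gets softer, while zero-point energy and enthalpy remain harmonic. Handled this way, the step has a 28.9 kcal/mol barrier in free energy (low modes after Grimme, 1 atm) above the separated molecules at ωB97M-V/def2-TZVP//B3LYP-D3(BJ)/def2-SVP in the gas phase. What remains within this series is the standard state, and its change gives a 27.0 kcal/mol barrier in free energy (low modes after Grimme, 1 M) above the separated molecules at ωB97M-V/def2-TZVP//B3LYP-D3(BJ)/def2-SVP in the gas phase.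

The second question concerns the starting point of the count. The two partners form a complex ahead of the saddle point, and this complex is a zero of its own. Returning to the bare kind of energy, the optimised structures yield an 18.0 kcal/mol barrier in electronic energy above the complex of the two partners at ωB97M-V/def2-TZVP//B3LYP-D3(BJ)/def2-SVP in the gas phase. For the free energy on this second zero, the corresponding figure is a 20.6 kcal/mol barrier in free energy (low modes after Grimme, 1 M) above the complex of the two partners at ωB97M-V/def2-TZVP//B3LYP-D3(BJ)/def2-SVP in the gas phase. How far apart do the two zeros lie at the level of the geometries? There, counted from the complex of the two partners the barrier in electronic energy at B3LYP-D3(BJ)/def2-SVP in the gas phase is 7.2 kcal/mol higher than counted from the separated molecules. The depth of the complex is no sharp number here: in a double-zeta basis close partners borrow each other's basis functions, and that lowers both the complex and the transition state by a few kcal/mol against the separated molecules.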